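What lay before the forecaster was the reaction as drawn, `[CH2:3]=[NH+:7][CH2-:4].CC(C)C[CH:9]=[CH2:6]>>CC(C)C[C@@H:9]1[CH2:4][NH:7][CH2:3][CH2:6]1`, along with the bonds that change; no computed energy and no geometry of the saddle point were in view. As drawn, from left to right, this step is a 1,3-dipolar cycloaddition of an azomethine ylide to an alkene. Partner A is `[CH2:3]=[NH+:7][CH2-:4]`, which bears C3, C4 and N7, and partner B is `[CH2:6]=[CH:9]CC(C)C`, which bears C6 and C9. Reading the drawing as a bench chemist would, C3 and C4 are bare methylene ends on either side of N7, which carries a hydrogen and a formal positive charge, while C4 carries the formal negative charge. C3 is drawn double to N7. On the other molecule, C9 bears the isobutyl group and C6 is the bare end of the double bond. Two bonds form, C3-C6 and C4-C9, so a five-membered ring closes through C3, N7, C4, C9 and C6. C6-C9 drops to a single bond, and so does C3-N7, which leaves a saturated ring with the isobutyl group on C9.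

The forecaster thought the unsubstituted dipole would be very reactive because its frontier orbitals would lie high and close in energy. It reasoned that the electronic barrier should be low against a simple terminal alkene. The forecaster judged that the free-energy cost would come mainly from bringing two molecules together and freezing their motion. With a symmetric dipole, any difference between the new bonds would have to come from the alkene. The forecaster reasoned that the bond to the open terminal carbon C6 should be further along. It expected the bond to C9 to lag and to stay somewhat longer. Both forming bonds were expected to be long at the saddle point, and that should place the transition state early on the way to the ring.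

Now for the geometry from the calculation. The optimised saddle point, the exo one, has a single imaginary frequency of 276i cm-1. C3-C6 makes up 54% of the stretching of the two forming bonds in the imaginary mode, and C4-C9 makes up 46% of the stretching of the two forming bonds in the imaginary mode. For reference, the finished ring has C3-C6 measuring 1.56 Å at the product end of the path and C4-C9 measuring 1.55 Å. Back at the saddle point, the structure has C3-C6 measuring 2.47 Å at the transition state. The forecast of 2.24 Å for C3-C6 turned out 0.23 Å too short. Moving to the other new bond, the same structure has C4-C9 measuring 2.50 Å. The forecast of 2.38 Å for C4-C9 turned out 0.12 Å too short, which counts as a hit.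

Distances are one way to judge how far the chemistry has gone, and electron sharing is another. The charges are IAO charges and the bond orders are of Wiberg's kind, in the IAO basis, at B3LYP-D3(BJ)/def2-SVP. The saddle point carries a C3-C6 bond order of 0.26 at the transition state beside a C4-C9 bond order of 0.25. The alkene shows a C6-C9 bond order of 1.68, and the dipole shows a C3-N7 bond order of 1.34 and an N7-C4 bond order of 1.35. Counting from the reactants to the ring, C3-C6 stands at 23% of its change in bond order, and C4-C9 stands at 22% of its change in bond order. The two forming bonds have made 22% of their change in bond order on average. The blind forecast that the transition state would be early holds: the transition state is early. Along the path the bonds change in one stage. C3-C6 and C4-C9 are about equally far along at the transition state, with a synchronicity of 0.97 at the transition state.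

Next come the orbitals of the two separate partners. Partner A has the HOMO of partner A at -4.3 eV at B3LYP-D3(BJ)/def2-SVP and the LUMO of partner A at 0.1 eV at B3LYP-D3(BJ)/def2-SVP. Partner B has the HOMO of partner B at -7.0 eV at B3LYP-D3(BJ)/def2-SVP and the LUMO of partner B at 0.3 eV at B3LYP-D3(BJ)/def2-SVP. The gap from the HOMO of partner B to the LUMO of partner A at B3LYP-D3(BJ)/def2-SVP, 7.1 eV, is larger than the gap from the HOMO of partner A to the LUMO of partner B at B3LYP-D3(BJ)/def2-SVP, 4.7 eV.

That leaves the question a chemist planning the reaction asks: what does it cost? Energies are given in free energy (low modes after Grimme, 1 M) at ωB97M-V/def2-TZVP//B3LYP-D3(BJ)/def2-SVP in the gas phase and a barrier is counted from the separated molecules, unless something else is named. Getting the two molecules into shape carries a price, and the first bill is 5.8 kcal/mol of electronic energy to distort partner A into its transition-state shape at B3LYP-D3(BJ)/def2-SVP in the gas phase. The second bill is 3.9 kcal/mol of electronic energy to distort partner B into its transition-state shape at B3LYP-D3(BJ)/def2-SVP in the gas phase. Set against those stands an electronic interaction energy of -10.9 kcal/mol between the two distorted partners at the transition state at B3LYP-D3(BJ)/def2-SVP in the gas phase. The ring closure as a whole delivers a -54.6 kcal/mol reaction energy at ωB97M-V/def2-TZVP//B3LYP-D3(BJ)/def2-SVP in the gas phase, in free energy (low modes after Grimme, 1 M), between the separate, relaxed molecules of the two sides. The climb to the saddle point comes out as a 13.4 kcal/mol barrier at ωB97M-V/def2-TZVP//B3LYP-D3(BJ)/def2-SVP in the gas phase, in free energy (low modes after Grimme, 1 M), above the separated molecules. The blind forecast of 21.5 kcal/mol for the barrier in free energy (low modes after Grimme, 1 M) above the separated molecules at ωB97M-V/def2-TZVP//B3LYP-D3(BJ)/def2-SVP in the gas phase turned out 8.1 kcal/mol too high.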